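`CC(=O)c1co[c:6]([N:2]=[N+:4]=[N-:9])[n:8]1>>CC(=O)c1co[c:6]2[n:2][n:4][n:9][n:8]12`

`c1c[n:8][c:6]([N:2]=[N+:4]=[N-:9])o1>>c1c[n:8]2[n:9][n:4][n:2][c:6]2o1`

Each of the two reactions drawn here, read from left to right, is an azide-tetrazole ring closure.

Both reactions start from a five-membered oxazole ring in which C6 stands between the ring oxygen and the ring nitrogen N8. C6 carries an azide chain, attached through N2 and running on through N4 to the terminal atom N9. In both the acetyl member and the hydrogen member, the ring closes when N9 bonds to N8. The new bond is N8-N9, and no bond breaks. C6-N2 gains double-bond character, and C6-N8 drops to a single bond. The one group that differs sits next to a reacting atom, on the ring carbon bonded directly to N8, the atom that gains a bond. The acetyl member has an acetyl group on that carbon, and the hydrogen member has a hydrogen atom there. The other ring carbon, bonded to the ring oxygen, bears a hydrogen atom in each member. Each product contains a new five-membered tetrazole ring made up of C6, N2, N4, N9 and N8. This ring is fused to the oxazole ring, and the two rings share C6-N8. The acetyl group stays in place on the product of the acetyl member.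

The two barriers have the same kind of zero: the reactant at its lowest located minimum; two barriers that lie 1.0 kcal/mol or less apart count as too close to call; the barriers are given in electronic energy, in the gas phase; the energies at both levels rest on the geometries optimised at B3LYP-D3(BJ)/def2-SVP.

The acetyl member comes to a barrier of 31.4 kcal/mol at B3LYP/def2-SVP, the hydrogen member to one of 30.1 kcal/mol, a gap of 1.3 kcal/mol with the hydrogen member as the lower.

At B3LYP-D3(BJ)/def2-SVP one finds a barrier of 30.5 kcal/mol for the acetyl member and of 29.5 kcal/mol for the hydrogen member; with 1.0 kcal/mol between the two, the barriers are too close to call.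

The acetyl member's barrier moves by -0.9 kcal/mol from B3LYP/def2-SVP to B3LYP-D3(BJ)/def2-SVP, the hydrogen member's by -0.6 kcal/mol; taken as the hydrogen member's barrier less the acetyl member's, the gap is -1.3 kcal/mol at B3LYP/def2-SVP and -1.0 kcal/mol at B3LYP-D3(BJ)/def2-SVP, a move of 0.3 kcal/mol.

Among 424 counted pairs that 368 reactions of the class form, barriers move by 0.6 kcal/mol in the median, gaps by 0.1 kcal/mol, each taken without its sign; in eight of ten pairs the gap moves by 0.1 kcal/mol at most; the order that is called at B3LYP/def2-SVP, in 86 pairs, stands at B3LYP-D3(BJ)/def2-SVP in 79, is turned round in none and is too close to call in 7; the count takes in this pair too.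

With a further pair of the class in view, what the gap is at B3LYP/def2-SVP serves as the estimate at B3LYP-D3(BJ)/def2-SVP, and eight of ten stay within 0.1 kcal/mol of that; against a gap's 0.1 kcal/mol, a barrier's own median move is 0.6 kcal/mol: twice as much or more; how true either level is lies outside these numbers.

This pair's gap moves by 0.3 kcal/mol, beyond the allowance of 0.1 kcal/mol; the hydrogen member has the lower barrier at B3LYP/def2-SVP; at B3LYP-D3(BJ)/def2-SVP the two are too close to call.

How often such an estimate holds was counted on some computed cases of the class; for further cases it may hold less often.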